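Study notes, this one for later: `[N-:1]=[N+:6]=[O:8].CN(C)C(=O)[CH:4]=[CH2:9]>>CN(C)C(=O)[C@@H:4]1[N:1]=[N:6][O:8][CH2:9]1`. On the alkene, C4 carries one hydrogen and the dimethylamide group, attached through its carbonyl carbon; the amide nitrogen bears two methyl groups. Next to it, C9 is a bare methylene end with two hydrogens and no substituent. The carbonyl carbon sits directly on the double bond, on the C4 side only. The other molecule is nitrous oxide, a chain of three atoms with no substituents: N1 at one end with a formal negative charge, N6 in the middle with a formal positive charge, O8 at the other end. Both ends of that chain add across the alkene. O8 attaches to the methylene end, where O8-C9 forms, and N1 attaches to the carbon holding the amide, where N1-C4 forms. In the same step C9-C4 drops to a single bond, and O8-N6 drops to a single bond. New in the product is a ring of five atoms, closed by those two bonds, and C4 is now a stereocentre holding the dimethylamide group and its hydrogen beside N1 and C9.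

For this reaction's class there is a card (the numbers of one class's reactions, counted together), made from 33 reactions that we computed ourselves; as drawn, each is a 1,3-dipolar cycloaddition of nitrous oxide to an alkene; all of them pair nitrous oxide with N-allylmaleimide, or a monosubstituted or 1,1-disubstituted alkene; for each the path counted is the one that bonds the substituted carbon of the alkene to the nitrogen end of the dipole. Electronic energies throughout, at ωB97M-V/def2-TZVP//B3LYP-D3(BJ)/def2-SVP in the gas phase; barriers are measured from the separated molecules. Half of the card's barriers lie under 28.8 kcal/mol, half over it; the middle eight tenths reach from 27.2 kcal/mol to 31.8 kcal/mol. On its own members, one left out at a time, the card's estimate errs by 1.6 kcal/mol on the mean and stays within two kcal/mol for 73% of them. Made without this reaction, the estimate is 28.8 kcal/mol. This reaction's barrier from the calculation itself is 26.0 kcal/mol. Of the card's barriers eight in ten fill a range, and this one lies under its lower end. The estimate came out 2.8 kcal/mol too high, a miss larger than the card's mean error of 1.6 kcal/mol. At the saddle point, O8-C9 spans 1.97 Å to 2.07 Å over the card's middle eight tenths, is estimated at 2.02 Å and calculated at 2.00 Å; N1-C4 spans 2.02 Å to 2.07 Å over the card's middle eight tenths, is estimated at 2.05 Å and calculated at 2.06 Å.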